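Student: How high is the barrier for moving the hydroxyl hydrogen of this ring onto the neighbouring carbon, and what does each level of theory make of it?

Tutor: Begin with the structures as drawn. The reactant `n1[nH][cH:3][cH:6][c:7]1[OH:8]` is a five-membered ring with two adjacent nitrogen atoms, one of them carrying a hydrogen. C7 is a ring carbon that bears the hydroxyl group, O8 with H8 on it. Next to C7 in the ring stands C6, which carries one hydrogen of its own, and beyond C6 comes C3, which is joined to the nitrogen that has the hydrogen.

The product is `N1=[C:7]([O-:8])[CH2:6][CH+:3]N1`. The former H8 now stands on C6, O8 is drawn with a negative formal charge, and C3 is drawn with a positive one. Reading the two drawings against each other, O8-H8 breaks and C6-H8 forms. C3-C6 drops to a single bond.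

H8 has to pass from O8 to C6 across C7. At the saddle point the atoms H8, O8, C7 and C6 make up a four-membered ring, while C3 lies outside that ring and the bond C3-C6 changes there.

What is open now? How high is the saddle point above the reactant? Where does the product lie against the reactant? And what does each level give for these numbers, when the saddle point and the minima on both sides were optimised at B3LYP-D3(BJ)/def2-SVP and every other level is a single point on those geometries?

A word on the convention comes before any energy: barriers are counted from the minimum at the reactant end of the path; unless something else is named they are given in electronic energy, in the gas phase, at B3LYP-D3(BJ)/def2-SVP.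

For the geometry's own level, the calculation finds a barrier of 75.3 kcal/mol in electronic energy above the minimum at the reactant end of the path at B3LYP-D3(BJ)/def2-SVP in the gas phase. The product end of the path comes with a reaction energy of 20.3 kcal/mol in electronic energy between the minima at the two ends of the path at B3LYP-D3(BJ)/def2-SVP in the gas phase.

Now take the level whose name leaves out the dispersion term. Here the step has a barrier of 75.4 kcal/mol in electronic energy above the minimum at the reactant end of the path at B3LYP/def2-SVP//B3LYP-D3(BJ)/def2-SVP in the gas phase. As for the shift, set against B3LYP-D3(BJ)/def2-SVP, B3LYP/def2-SVP//B3LYP-D3(BJ)/def2-SVP moves the barrier, counted from the minimum at the reactant end of the path, by 0.0 kcal/mol, which counts as about the same, both in electronic energy in the gas phase. The two ends of the path are separated by a reaction energy of 20.5 kcal/mol in electronic energy between the minima at the two ends of the path at B3LYP/def2-SVP//B3LYP-D3(BJ)/def2-SVP in the gas phase.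

One level remains. The computed result is a barrier of 77.1 kcal/mol in electronic energy above the minimum at the reactant end of the path at ωB97M-V/def2-TZVP//B3LYP-D3(BJ)/def2-SVP in the gas phase, and the product end has a reaction energy of 23.1 kcal/mol in electronic energy between the minima at the two ends of the path at ωB97M-V/def2-TZVP//B3LYP-D3(BJ)/def2-SVP in the gas phase. For the barrier, set against B3LYP-D3(BJ)/def2-SVP, ωB97M-V/def2-TZVP//B3LYP-D3(BJ)/def2-SVP raises the barrier, counted from the minimum at the reactant end of the path, by 1.8 kcal/mol, both in electronic energy in the gas phase.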